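What barrier does the step `C/[N:9]=[CH:1]/[C:3](N)=[CH2:2]>>C[N:9]1[CH2:2][C:3](N)=[CH:1]1` have, and what does it say for a next step of its class?

The steps of its class are taken from two public data sets and computed anew: those in which the same pattern of bonds between the same elements forms, breaks and changes in order.

The groups on the reacting atoms can be read off the drawing. N9 carries a methyl group and stands in a double bond to C1. C1 carries one hydrogen and is joined to C3 by a single bond. C3 carries an amino group, bears no hydrogen, and stands in a double bond to C2. C2 is a methylene end with two hydrogens. The reactant is an open chain of the four atoms N9, C1, C3 and C2, with a carbon-nitrogen double bond and a carbon-carbon double bond linked through C3-C1. The amino group sits on an inner carbon of this chain, and the methyl group sits on the nitrogen at one of its ends. The other end is the methylene carbon. In the reactant, N9 and C2 have no bond to each other.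

The new bond C2-N9 forms, and it is the one bond that forms in this step. No bond breaks outright, and no hydrogen changes place. C3-C2 drops to a single bond, C1-N9 drops to a single bond, and C3-C1 rises to a double bond. At the saddle point the reacting atoms form a ring of four atoms.

The product holds a new four-membered ring of one nitrogen and three carbons. N9 now bears its methyl group and two ring bonds, C2 is a ring methylene, and the amino group on C3 stands at the new ring double bond to C1, which keeps its hydrogen.

Counted from the minimum at the reactant end of the path: electronic energies, gas phase, geometries from B3LYP-D3(BJ)/def2-SVP throughout.

This step's barrier reads 52.1 kcal/mol at B3LYP/def2-SVP and 51.8 kcal/mol at B3LYP-D3(BJ)/def2-SVP, a move by -0.3 kcal/mol.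

Eight of ten of the 261 steps of its class computed alike show a move between -0.7 kcal/mol and +0.4 kcal/mol, with a median of -0.1 kcal/mol: this step lies inside that span.

The class's median move, -0.1 kcal/mol, is small: what counts on a next step of this class computed alike is the allowance: the barrier at B3LYP/def2-SVP with the median added came within 0.6 kcal/mol of the barrier at B3LYP-D3(BJ)/def2-SVP in eight of ten or more of these steps.

For this step the sum is 52.0 kcal/mol and the barrier at B3LYP-D3(BJ)/def2-SVP 51.8 kcal/mol: 0.2 kcal/mol apart, within the allowance; without the median added the miss is 0.3 kcal/mol; this step is itself among the 261 steps counted.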